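A: The forecaster's first thought on seeing `[NH2:2][c:9]1[cH:8]nc[o:4]1` and `[NH2:2][C@H:8]1[C-:9]=[O+:4]C=N1` was a shift of the amino group from one ring carbon to its neighbour. As drawn, N2-C9 breaks and N2-C8 forms. Both carbons belong to the five-membered ring.

B: What did it make of the two ends?

A: The forecaster reasoned that the amino group in the reactant feeds its lone pair into a stabilised ring. It thought that the product gives this stabilisation up, with C8 turned tetrahedral and C9 left as a formally negative carbon next to a formally positive O4. The forecaster judged that nothing in the product would make up for this. The barrier should therefore be very large, in the forecaster's view.

B: And the saddle point itself?

A: The forecaster pictured a bridged arrangement, with N2 expected to sit over the two carbons in a three-membered ring. It reasoned that a product so high in energy should pull the transition state toward itself. The new bond to C8 was expected to be stretched only slightly beyond an ordinary single bond. The old bond to C9 should, it thought, be noticeably longer than in the reactant. Its guess for the position was a late transition state.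

B: Then take the geometry, beginning with the bond to C8.

A: The optimised saddle point has an N2-C8 distance of 1.77 Å at the transition state, against an N2-C8 distance of 1.43 Å at the product end of the path. On that distance, the blind forecast of 1.62 Å for N2-C8 at the transition state came out 0.15 Å too short, which counts as a hit.

B: How is the bond to C9 doing at the same point?

A: The path starts from an N2-C9 distance of 1.38 Å at the reactant end of the path, and at the saddle point there is an N2-C9 distance of 1.53 Å at the transition state. The forecast of 1.80 Å for N2-C9 came out 0.27 Å too long.

B: Lengths are one measure. What do the bond orders say?

A: A convention is needed: by bond order is meant the Wiberg bond order in the IAO basis, by charge the IAO charge, at B3LYP-D3(BJ)/def2-SVP. The saddle point shows N2-C8 with a bond order of 0.56 at the transition state and N2-C9 with a bond order of 0.89. Counted as progress, N2-C8 stands at 49% of its change in bond order, while N2-C9 stands at 23% of its change in bond order.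

B: Which motion carries the system over the top?

A: The structure has a single imaginary frequency of 633i cm-1, and of the stretching of the two forming and breaking bonds in the imaginary mode, N2-C8 makes up 93%. About the course of the whole path, the path runs in two stages through a single transition state, with no minimum between them.

B: Do the charges on the two carbons change sides?

A: In the calculation C9 goes from 0.26 e on C9 at the reactant end of the path to -0.16 e on C9 at the transition state. For its neighbour the values are -0.18 e on C8 at the reactant end of the path and 0.11 e on C8 at the transition state.

B: Where on the path does all this place the saddle point?

A: On average the two forming and breaking bonds stand at 36% of their change in bond order. As to its position, the blind forecast that the transition state would be late does not hold: this is an early transition state.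

B: That leaves the energy. How are the energies counted?

A: The convention is this: unless something else is named, an energy here is an electronic energy at ωB97M-V/def2-TZVP on geometries from B3LYP-D3(BJ)/def2-SVP in the gas phase, and a barrier is counted from the minimum at the reactant end of the path. Between the two ends the computation finds a reaction energy in electronic energy between the minima at the two ends of the path at ωB97M-V/def2-TZVP//B3LYP-D3(BJ)/def2-SVP in the gas phase that comes to 60.9 kcal/mol.

B: How high is the barrier, and what do the other functionals give?

A: On the geometries' own functional there is an 84.9 kcal/mol barrier in electronic energy above the minimum at the reactant end of the path at B3LYP-D3(BJ)/def2-SVP in the gas phase. A second functional yields an 81.4 kcal/mol barrier in electronic energy above the minimum at the reactant end of the path at M06-2X/def2-TZVP//B3LYP-D3(BJ)/def2-SVP in the gas phase. The third result is a 79.6 kcal/mol barrier in electronic energy above the minimum at the reactant end of the path at ωB97M-V/def2-TZVP//B3LYP-D3(BJ)/def2-SVP in the gas phase. Against this value, the blind forecast of 78.0 kcal/mol for the barrier in electronic energy above the minimum at the reactant end of the path at ωB97M-V/def2-TZVP//B3LYP-D3(BJ)/def2-SVP in the gas phase came out 1.6 kcal/mol too low, which counts as a hit.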